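What does the ring `[cH:9]1[cH:2][n:5][n:4][cH:8][n:10]1` do with the alkene `[CH2:6]=[C:3](C)[N+](=O)[O-]`, and how high is the barrier of that step?

In the ring, C8 carries one hydrogen and stands between N4 and N10, and C2 carries one hydrogen and stands between N5 and C9. N4 is bonded to N5, and N10 is bonded to C9, which closes a six-membered ring of three nitrogen atoms and three carbon atoms. C2 and C8 are separated by two atoms on each way round this ring: N5 and N4 on one side, C9 and N10 on the other. In the alkene, C3 carries the methyl group and the nitro group, and C6 is a methylene end.

The step as drawn is `[cH:9]1[cH:2][n:5][n:4][cH:8][n:10]1.C[C:3]([N+](=O)[O-])=[CH2:6]>>C[C@@:3]1([N+](=O)[O-])[C@H:8]2[N:4]=[N:5][C@H:2]([CH:9]=[N:10]2)[CH2:6]1`.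

Reading the two sides against each other, two bonds form: C2-C6 forms and C8-C3 forms. The methylene end therefore ends up on C2, and the carbon with the nitro group ends up on C8. C6-C3 drops to a single bond. In the product, N4 and N5 are joined by a double bond, and so are C9 and N10, while C2-N5, N4-C8, C9-C2 and C8-N10 are single bonds. Nothing leaves, and the product contains every atom of both partners. C2 and C8 are now bridgeheads linked by three bridges of two atoms each: N5 and N4, C9 and N10, C6 and C3. Any two of these bridges make up a six-membered ring. C3 now carries four groups: the methyl group, the nitro group, C8 and C6.

How high is the barrier of this step?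

Energies are electronic, at B3LYP-D3(BJ)/def2-SVP; the barrier is counted from the complex of the two partners; each number in a solvent rests on single points at the gas-phase geometries and is set against the gas phase; 0.5 kcal/mol or less counts as about the same.

The calculation finds a barrier of 24.3 kcal/mol in the gas phase.

In acetonitrile the conductor-like model lowers the barrier by 1.5 kcal/mol and SMD lowers it by 0.7 kcal/mol.

In toluene the conductor-like model lowers the barrier by 0.7 kcal/mol and SMD raises it by 0.6 kcal/mol.

Acetonitrile leaves the barrier 0.8 kcal/mol below where toluene leaves it, both in the conductor-like model.

By charge is meant the IAO charge.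

The labelled atoms are, as drawn, C2, C8, C9, N4, N5 and N10 of the ring and C3 and C6 of the alkene; at them C2-C6 and C8-C3 form, C6-C3 drops to a single bond, and N5-N4, C2-N5, N4-C8, C9-C2, C8-N10 and C9-N10 change their bond order.

The labelled atoms bear about as much charge, whatever its sign, at the transition state as at the reactant end of the path.

Take 100 steps computed alike whose labelled atoms bear about as much charge, signs aside, at the transition state: acetonitrile in the conductor-like model lowers the barrier in 51 of them, leaves it about the same in 33 and raises it in 16; this step is among the 51 with the lower barrier; in SMD acetonitrile lowers this step's barrier.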